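`C[Si](C)(C)[N:5]=[N+:2]=[N-:6].C/[CH:1]=[CH:7]/C#N>>C[Si](C)(C)[N:5]1[N:2]=[N:6][C@H:7](C#N)[C@H:1]1C`

`C[Si](C)(C)[N:5]=[N+:2]=[N-:6].C/[CH:1]=[CH:7]/C>>C[Si](C)(C)[N:5]1[N:2]=[N:6][C@H:7](C)[C@H:1]1C`

Read from left to right, both reactions drawn here are of one class: each is a 1,3-dipolar cycloaddition of an azide to an alkene.

The single change between the two structures is the group on C7: a cyano group in the cyano member, a methyl group in the methyl member. The azide is the same molecule in both reactions: trimethylsilyl azide, a chain of three nitrogen atoms in which N5 carries the silicon atom, N2 stands in the middle with a formal positive charge, and N6 is the terminal atom with a formal negative charge. The other molecule in each reaction is an alkene with a trans double bond between C1 and C7. Two bonds form in each reaction: N5-C1 and N6-C7. C1-C7 drops to a single bond, and N5-N2 drops to a single bond. The varied group sits directly on a reacting atom: C7 receives the new bond to N6, while its neighbour C1 receives the new bond to N5. Each product is a triazoline, a five-membered ring of N5, N2, N6, C7 and C1, with a double bond between N2 and N6, the trimethylsilyl group on N5 and a methyl group on C1.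

No structure is optimised anew for either level: the geometries are those of B3LYP-D3(BJ)/def2-SVP; a barrier means, for both members, the height above the separated molecules; the numbers compared are electronic energies in the gas phase; at 1.0 kcal/mol or less a gap counts as too close to call.

At B3LYP-D3(BJ)/def2-SVP, the cyano member has a barrier of 16.2 kcal/mol and the methyl member one of 17.8 kcal/mol: the cyano member has the lower one, by 1.6 kcal/mol.

The barriers at B3LYP-D3(BJ)/def2-TZVP are 20.5 kcal/mol for the cyano member and 21.8 kcal/mol for the methyl member; between the two lies a gap of 1.3 kcal/mol, the cyano member being the lower.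

The change from B3LYP-D3(BJ)/def2-SVP to B3LYP-D3(BJ)/def2-TZVP moves the cyano member's barrier by +4.3 kcal/mol and the methyl member's by +4.0 kcal/mol: the gap (the methyl member's barrier less the cyano member's) goes from +1.6 kcal/mol to +1.3 kcal/mol and so moves by 0.3 kcal/mol.

For the 490 pairs counted in this class, which 505 reactions make up, the median size of a barrier's move is 4.1 kcal/mol, that of a gap's move 0.5 kcal/mol; 1.0 kcal/mol or less holds for eight of ten gaps; where the gap is called at B3LYP-D3(BJ)/def2-SVP, in 278 pairs, the order holds at B3LYP-D3(BJ)/def2-TZVP in 234, turns in none and is too close to call in 44; the count holds this pair too.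

When a further pair of the class is taken up, the gap at B3LYP-D3(BJ)/def2-SVP stands for the gap at B3LYP-D3(BJ)/def2-TZVP, give or take 1.0 kcal/mol in eight cases of ten; the barriers themselves move at least twice as far: 4.1 kcal/mol in the median against 0.5 kcal/mol; these numbers are on the change of level alone, not on how true either level is.

This pair's gap moves by 0.3 kcal/mol, within the 1.0 kcal/mol that eight of ten keep; and the order stands: the lower barrier is the cyano member's at B3LYP-D3(BJ)/def2-SVP and at B3LYP-D3(BJ)/def2-TZVP.

How often such an estimate holds was counted on some computed cases of the class; for further cases it may hold less often.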